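The trifluoromethyl member is `O=c1o[c:7](C(F)(F)F)[cH:9][cH:6][cH:3]1.FC(F)(F)[C:2]#[CH:1]>>O=C1O[C@:7]2(C(F)(F)F)[CH:9]=[CH:6][C@H:3]1[C:2](C(F)(F)F)=[CH:1]2`, and the hydroxymethyl member is `O=c1o[c:7](C(F)(F)F)[cH:9][cH:6][cH:3]1.OC[C:2]#[CH:1]>>O=C1O[C@:7]2(C(F)(F)F)[CH:9]=[CH:6][C@H:3]1[C:2](CO)=[CH:1]2`. As drawn, from left to right, either reaction is a Diels-Alder reaction of a 2-pyrone with an alkyne.

The single change between the two structures lies in the alkyne: the trifluoromethyl member has a trifluoromethyl group on C2, and the hydroxymethyl member has a hydroxymethyl group on that same carbon. The varied group sits directly on a reacting atom. The other alkyne carbon, C1, carries a hydrogen in both members. The pyrone is the same molecule in both: a six-membered ring made up of the ring oxygen, the carbonyl carbon, C3, C6, C9 and C7, with a trifluoromethyl group of its own on C7. C3 is bonded to the carbonyl carbon, and C7 to the ring oxygen. In each reaction two bonds form, C3-C2 and C7-C1, and no bond breaks. Within the former pyrone ring, C6-C9 rises to a double bond, C3-C6 drops to a single bond, and C9-C7 drops to a single bond. C2-C1, a triple bond in the alkyne, is a double bond in the product. Each product is a bridged bicyclic lactone with C3 and C7 as its bridgeheads. Three bridges link them: the carbonyl carbon with the ring oxygen, C6 with C9, and C2 with C1. The varied group stands on the C2 end of the last bridge, bonded to the carbon next to bridgehead C3.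

Which barrier is the lower is said only for gaps over 1.0 kcal/mol; the barriers are given at B3LYP-D3(BJ)/def2-SVP, in the gas phase, all of them; the geometries come from B3LYP-D3(BJ)/def2-SVP for both kinds of energy, the harmonic frequencies from the same level; a barrier means, for both members, the height above the separated molecules; a free energy here means 298.15 K and an ideal gas at 1 atm for every molecule; two freely moving molecules have become one body at the saddle point, which trades translation and rotation for vibration, and the free energy counts this trade where the electronic energy does not. In electronic energy one finds a barrier of 15.1 kcal/mol for the trifluoromethyl member and of 15.8 kcal/mol for the hydroxymethyl member: 0.7 kcal/mol apart, and so too close to call. The trifluoromethyl member comes to a barrier of 28.3 kcal/mol in free energy, the hydroxymethyl member to one of 29.6 kcal/mol; between the two lies a gap of 1.3 kcal/mol, the trifluoromethyl member being the lower. Between electronic energy and free energy the two barriers move by +13.2 kcal/mol (the trifluoromethyl member) and +13.8 kcal/mol (the hydroxymethyl member); taken as the hydroxymethyl member's barrier less the trifluoromethyl member's, the gap is +0.7 kcal/mol in electronic energy and +1.3 kcal/mol in free energy, a move of 0.6 kcal/mol. Among 533 counted pairs that 315 reactions of the class form, a barrier's move has a median size of 13.3 kcal/mol, a gap's move one of 0.6 kcal/mol, and eight of ten gaps move by no more than 1.9 kcal/mol; 344 of the pairs have a gap that is called in electronic energy: in free energy the order is kept in 265 of these, turned round in 4 and too close to call in 75; this pair is one of those counted. Where a further pair of the class comes in, take the gap in electronic energy as the estimate of the gap in free energy, usually to within 1.9 kcal/mol; a barrier by itself moves by 13.3 kcal/mol in the median, at least twice as far as a gap (0.6 kcal/mol); what is counted is what the change of the kind of energy does to a pair's gap, not the error of the harmonic treatment. With 0.6 kcal/mol, the move of this pair's gap lies within the allowance of 1.9 kcal/mol; too close to call in electronic energy, the pair's order is called in free energy: the trifluoromethyl member has the lower barrier.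

How often such an estimate holds was counted on some computed cases of the class; for further cases it may hold less often.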